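Bonds to make and break, read off the reaction as drawn: `CCC[C:7]#[N+:1][CH-:4]/[C:9](C)=[N:6]/C>>CCC[c:7]1[n:1][cH:4][c:9](C)[n:6]1C`. The step drawn here, read from left to right, is a ring closure of a C-imidoyl nitrile ylide to an imidazole. C7-N6 is the one bond to make, and nothing is broken outright; the other three changes are changes of order between atoms that stay bonded. Start with the reactant, `CCC[C:7]#[N+:1][CH-:4]/[C:9](C)=[N:6]/C`, an open chain with no ring anywhere in it. Going along it from the propyl end: the propyl group stands on C7, and C7 is triply bonded to N1. N1 carries the formal positive charge and has a single bond to C4. C4 bears one hydrogen and carries the formal negative charge. C4 is singly bonded to C9. C9 bears a methyl group and is doubly bonded to N6, and N6 bears a methyl group of its own. The two formal charges stand on neighbouring atoms, N1 and C4, and the molecule is neutral overall. The chain C7, N1, C4, C9, N6 holds five atoms, and its two ends are C7 and N6. No hydrogen changes place in this step. C7-N6 closes the chain. C4-C9 rises to a double bond, C9-N6 drops to a single bond, and C7-N1 drops to a double bond. New in the product, `CCC[c:7]1[n:1][cH:4][c:9](C)[n:6]1C`, is a five-membered ring with both formal charges gone: C7 now stands between two nitrogens and keeps its propyl group, and N6 now bears two ring carbons and its methyl group. On geometries from B3LYP-D3(BJ)/def2-SVP throughout: electronic energies in the gas phase, with barriers from the reactant at its lowest located minimum. This step's barrier is 3.2 kcal/mol at B3LYP/def2-SVP and 2.3 kcal/mol at B3LYP-D3(BJ)/def2-SVP: it moves by -0.9 kcal/mol. The class's own record, 40 steps computed alike: a median move of -0.9 kcal/mol, eight of ten from -1.3 kcal/mol to 0.0 kcal/mol: this step lies inside that span. What to allow for on a next step of this class computed alike: 0.9 kcal/mol around the barrier at B3LYP/def2-SVP with the class's median added, as in eight of ten or more of these steps. On this step itself 3.2 kcal/mol with the median added gives 2.3 kcal/mol, 0.0 kcal/mol from the 2.3 kcal/mol at B3LYP-D3(BJ)/def2-SVP: within that allowance; without the median added the miss is 0.9 kcal/mol; this step is one of the 40 steps counted.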